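Let us start from what stands on the board: `C1CC1[N+:2](=[CH2:8])[O-:9].C[C:3](C)=[CH:7]CC#N>>C[C:3]1(C)[O:9][N:2](C2CC2)[CH2:8][C@H:7]1CC#N`. The forecaster thought that the methylene carbon C8 would be small and reactive, with nothing on it but hydrogens. The step drawn here, read from left to right, is a 1,3-dipolar cycloaddition of a nitrone to an alkene. Partner A is `[CH2:8]=[N+:2]([O-:9])C1CC1`, which bears N2, C8 and O9, and partner B is `C[C:3](C)=[CH:7]CC#N`, which bears C3 and C7.

Let us walk round the drawing before we go on. In partner A, N2 carries the cyclopropyl group, C8 is the methylene end and O9 carries the formal negative charge. In partner B, C3 bears two methyl groups, while C7 bears one hydrogen and the cyanomethyl group. Reading across to the product, C8-C7 forms and O9-C3 forms, and C8-N2 and C7-C3 each drop to a single bond. The atoms O9, N2, C8, C7 and C3 close a five-membered ring, and the cyclopropyl group stays on N2.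

Now the forecaster's view of the alkene side. It reasoned that partner B would offer no strong polarisation to lower the barrier. It also expected some cost at C3 from the two methyl groups. The forecaster judged that these points would set the height of the barrier.

For the geometry, the forecaster reasoned that C8-C7 would join two carbons with the better orbital overlap. It expected this to be the shorter of the two forming bonds. The forecaster reasoned that the two methyl groups on C3 would hold O9-C3 back, and that this distance would stay the longer one. It concluded that bond orders would be small and that the transition state would lie early on the path.

We leave the forecast here and go to the calculation. The path has a single stage. The saddle point is the exo one, and there the reacting atoms form a ring of five atoms. The optimised structure has a single imaginary frequency of 393i cm-1. In that motion, C8-C7 makes up 64% of the stretching of the two forming bonds in the imaginary mode, and O9-C3 makes up 36% of the stretching of the two forming bonds in the imaginary mode.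

On the carbon-carbon side, the calculation sets C8-C7 at 1.54 Å at the product end of the path beside C8-C7 at 2.19 Å at the transition state. The forecast of 2.18 Å for C8-C7 proved 0.01 Å too short, which counts as a hit. Turning to the oxygen end, the computed structures have O9-C3 at 1.46 Å at the product end of the path and O9-C3 at 2.13 Å at the transition state. The forecast of 2.35 Å for O9-C3 proved 0.22 Å too long. The guess that C8-C7 would be the shorter of the two forming bonds did not hold.

Distances are one language and bond orders another, so let us define the second before we use it: by bond order is meant the Wiberg bond order in the IAO basis, by charge the IAO charge, at B3LYP-D3(BJ)/def2-SVP. The saddle point has a bond order of 0.39 for C8-C7 at the transition state and a bond order of 0.32 for O9-C3. The bonds of the old skeleton stand at a bond order of 1.37 for C8-N2, a bond order of 1.46 for C7-C3 and a bond order of 1.20 for N2-O9. How far have the new bonds come? C8-C7 stands at 40% of its change in bond order, and O9-C3 stands at 35% of its change in bond order. The two forming bonds have made 38% of their change in bond order on average, and the calculation puts a synchronicity of 0.93 at the transition state. The blind forecast that the transition state would be early holds: the saddle point is early.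

What about charge passing between the partners? The saddle point carries a net charge of -0.01 e on partner A at the transition state and a net charge of 0.01 e on partner B at the transition state. Now the frontier orbitals of the separate partners. The gap from the HOMO of partner A to the LUMO of partner B at B3LYP-D3(BJ)/def2-SVP, 5.9 eV, is smaller than the gap from the HOMO of partner B to the LUMO of partner A at B3LYP-D3(BJ)/def2-SVP, 6.3 eV.

We are ready for energies. The setting, unless another is named: electronic energy, ωB97M-V/def2-TZVP//B3LYP-D3(BJ)/def2-SVP, the gas phase, with a barrier measured from the separated molecules. Closing the ring comes with a reaction energy of -37.9 kcal/mol at ωB97M-V/def2-TZVP//B3LYP-D3(BJ)/def2-SVP in the gas phase, in electronic energy, between the separate, relaxed molecules of the two sides.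

What does it cost to bring the partners into the saddle-point geometry? The electronic distortion energy of partner B at B3LYP-D3(BJ)/def2-SVP in the gas phase, 11.3 kcal/mol, is smaller than that of partner A, 18.3 kcal/mol. The 18.3 kcal/mol of electronic energy to distort partner A, the 11.3 kcal/mol of electronic energy to distort partner B and the electronic interaction energy of -20.1 kcal/mol between them add up to the barrier of 9.5 kcal/mol in electronic energy above the separated molecules at B3LYP-D3(BJ)/def2-SVP in the gas phase. We can ask next what a continuum does to that climb. At B3LYP-D3(BJ)/def2-SVP, in electronic energy, the SMD (solvation model based on density) continuum model of acetonitrile in place of the gas phase raises the barrier, counted from the separated molecules, by 2.9 kcal/mol. At B3LYP-D3(BJ)/def2-SVP, in electronic energy, the SMD (solvation model based on density) continuum model of toluene in place of the gas phase raises the barrier, counted from the separated molecules, by 2.2 kcal/mol.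

How high is the climb across the functionals on the board? On the geometries optimised at B3LYP-D3(BJ)/def2-SVP, the saddle point's and those of the minima on both sides, the barrier in electronic energy above the separated molecules in the gas phase comes to 9.5 kcal/mol at B3LYP-D3(BJ)/def2-SVP, 14.1 kcal/mol at B3LYP-D3(BJ)/def2-TZVP, 15.3 kcal/mol at M06-2X/def2-TZVP, 12.7 kcal/mol at PBE0-D3(BJ)/def2-TZVP and 14.1 kcal/mol at ωB97M-V/def2-TZVP. The blind forecast of 17.0 kcal/mol for the barrier in electronic energy above the separated molecules at ωB97M-V/def2-TZVP//B3LYP-D3(BJ)/def2-SVP in the gas phase proved 2.9 kcal/mol too high.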